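`C[C@H:8]1[CH:9]=[C:2](c2ccccc2F)[CH2:7][S:3]1(=O)=O`

The bonds that have to break are C8-S3 and C7-S3, the two bonds to the same sulfur atom, in the reaction `C[C@H:8]1[CH:9]=[C:2](c2ccccc2F)[CH2:7][S:3]1(=O)=O>>C/[CH:8]=[CH:9]/[C:2](c1ccccc1F)=[CH2:7].O=[S:3]=O`. As drawn, from left to right, this step is a cheletropic loss of sulfur dioxide from a 3-sulfolene to a diene.

What is the molecule on the left? It is a five-membered ring made of S3, C8, C9, C2 and C7. S3 carries two oxygen atoms, each by a double bond, and the one double bond between ring carbons joins C9 and C2.

What stands on the right? There are two molecules. S3 leaves the ring with both its oxygen atoms and is sulfur dioxide, `O=S=O`. The four carbons C8, C9, C2 and C7 remain as an open chain, the diene `C/[CH:8]=[CH:9]/[C:2](c1ccccc1F)=[CH2:7]`.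

Which bonds are new on the product side? No pair of atoms that stands apart on the left is bonded on the right. What is new lies in the chain. C8-C9 rises to a double bond. C2-C7 rises to a double bond. C9-C2 drops to a single bond.

What sits at the reacting atoms? C8 bears a methyl group and is a stereocentre on the left; on the right that stereocentre is gone. The double bond between C8 and C9 is drawn trans. C7 is a ring methylene on the left and a methylene end on the right. C2 bears a phenyl ring with a fluorine atom ortho to the point of attachment.

Throughout this class one molecule becomes two; for both reaction energies the reactant side's energy is taken off the product side's: a difference between the separate, relaxed molecules of the two sides; a single level serves throughout, B3LYP-D3(BJ)/def2-SVP in the gas phase, for geometries and harmonic frequencies too; each species counts as an ideal gas at 1 atm, 298.15 K. A correction of -16.9 kcal/mol leads from this step's reaction energy of 10.3 kcal/mol in electronic energy to -6.6 kcal/mol in free energy. By itself the entropy term is -14.3 kcal/mol: each of the two products has translation and rotation of its own, where the one reactant had a single share; the rest of the correction, -2.6 kcal/mol, is zero-point energy and thermal enthalpy. Class aside, over 8,144 computed steps in which one molecule becomes two, none larger than 24 non-hydrogen atoms, the median correction is -15.1 kcal/mol, four in five from -17.1 kcal/mol to -13.3 kcal/mol; a step of an unknown class can go by this: take 15.1 kcal/mol off its electronic reaction energy, give or take 2.0 kcal/mol. The margin is too narrow for some kinds of splitting, though, which take off about 18 kcal/mol. Set apart as this class, 493 counted steps show a median correction of -16.5 kcal/mol, with -17.4 kcal/mol to -15.9 kcal/mol for four in five; this step's own correction lies inside that range. The reaction energy in free energy of a further step of this class is estimated by its electronic reaction energy less 16.5 kcal/mol, the margin being 0.9 kcal/mol, as far as that range reaches from the median; neither margin says how accurate a reaction energy is at this level: each measures the spread of the correction. For this step the count of molecules alone leads to -4.8 kcal/mol, the calculation to -6.6 kcal/mol: a gap of 1.8 kcal/mol, inside the count's margin of 2.0 kcal/mol. With the class's median instead, 10.3 kcal/mol less 16.5 kcal/mol makes -6.2 kcal/mol, 0.4 kcal/mol away from the computed -6.6 kcal/mol, inside the class's margin of 0.9 kcal/mol; of the two the class's rule lands nearer. B3LYP-D3(BJ)/def2-SVP puts this step's electronic reaction energy too low: on the same geometries ωB97M-V/def2-TZVP gives +18.3 kcal/mol.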